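Picture somebody who sees only `C[O:3][C:1](=[O:8])[CH:5]=[O:9]` and the products in `C[O:3][C:1](=[O:8])[CH:5]=[O:9]>>[O+:8]#[C-:1].[O+:9]#[C-:5].C[OH:3]`. The forecaster thought at once of a hydrogen that has to swing over to an oxygen within a tight ring. You can read the bookkeeping off the drawing yourself. C5-H5 breaks, O3-C1 breaks, C1-C5 breaks, and O3-H5 forms. The reacting atoms C5, H5, O3 and C1 form a ring of four atoms at the transition state.

How high would the barrier be? The forecaster reasoned that the awkward geometry of the hydrogen transfer should make it costly, and that several bonds reorganising at once should add to the cost. It thought of the fragmentation of a related small dialdehyde as a yardstick. The forecaster argued that the lone pair on the methoxy oxygen should take up the hydrogen readily. It also assumed that a pure functional with a small basis would give barriers on the low side.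

What about the geometry? The forecaster pictured the formyl unit swinging its hydrogen toward O3, so that C1-C5 should be lengthened considerably from its reactant value. The hydrogen was expected to remain largely attached to C5, and the new contact to O3 should then be well above its final length. The forecaster judged that partly broken heavy-atom bonds and a hydrogen in mid-transfer should mean a central transition state.

Bond orders (Wiberg, IAO basis) and IAO charges are ours, at B3LYP-D3(BJ)/def2-SVP on the geometries of the data set of Grambow, Pattanaik and Green, as is any energy named at that level. The saddle point and the energies at B97-D3/def2-mSVP are that set's own: electronic energies in the gas phase, each side as the set optimised it, the molecules of a side together as one complex. The set checked that the motion of the imaginary mode fits the bonds that change, and it reports no path followed down from the saddle point.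

Begin with the carbon-carbon bond. The optimised structures have C1-C5 at 1.54 Å in the reactant and C1-C5 at 2.04 Å at the transition state. On that stretch, the forecast of 2.00 Å for C1-C5 was 0.04 Å too short, which counts as a hit. Where does the hydrogen sit? At the saddle point you find C5-H5 at 1.29 Å and O3-H5 at 1.30 Å. The forecast of 1.45 Å for O3-H5 was 0.15 Å too long, which counts as a hit. For the ester bond the calculation finds O3-C1 at 1.74 Å. The saddle point carries a single imaginary frequency of 1219i cm-1.

How far has each bond come? For the two bonds to hydrogen, C5-H5 has made 40% of its change in bond order at the transition state, and O3-H5 has made 39% of its change in bond order. For the two heavy-atom bonds, O3-C1 has made 51% of its change in bond order, and C1-C5 has made 48% of its change in bond order. Over the whole set, on average the four forming and breaking bonds stand at 45% of their change in bond order. As to the look of the saddle point, the blind forecast that the transition state would be central holds: the transition state is central.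

Now the energies. Between the two sides you have a reaction energy that comes to 21.5 kcal/mol. The way back shows a 43.3 kcal/mol reverse barrier above the products' complex. The forward climb comes out as a 64.8 kcal/mol barrier above the reactant. Set against that number, the blind forecast of 58.0 kcal/mol for the barrier was 6.8 kcal/mol too low.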